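`C1CC1[N+:2](=[CH2:4])[O-:7].c1coc([C:1]#[N:3])n1>>c1coc([C:1]2=[N:3][CH2:4][N:2](C3CC3)[O:7]2)n1`

`C1CC1[N+:2](=[CH2:4])[O-:7].FC(F)(F)[C:1]#[N:3]>>FC(F)(F)[C:1]1=[N:3][CH2:4][N:2](C2CC2)[O:7]1`

One class holds both reactions shown: taken from left to right as drawn, either one is a 1,3-dipolar cycloaddition of a nitrone to a cyano group.

The oxazol-2-yl member and the trifluoromethyl member share their nitrone on the left-hand side: the methylene carbon C4 is doubly bonded to N2, and N2 bears a cyclopropyl group and O7, with a formal positive charge on N2 and a formal negative charge on O7. The second molecule on the left-hand side of each reaction holds a cyano group, C1 triply bonded to N3. The right-hand side of each reaction is one molecule, with a five-membered ring of C1, N3, C4, N2 and O7 in that order and no formal charges. Two bonds are new in that ring: C4-N3 forms between the methylene carbon and the cyano nitrogen, and O7-C1 forms between the oxygen and the cyano carbon. None of the drawn bonds breaks. C4-N2 drops to a single bond, and N3-C1 is triple on the left-hand side and double on the right-hand side. The one changed group is the substituent on C1: an oxazol-2-yl ring in the oxazol-2-yl member, a trifluoromethyl group in the trifluoromethyl member. On both sides of each reaction this group sits directly on C1, itself an atom whose bonds change.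

For both members the reaction energy is taken between the separate, relaxed molecules of the two sides, right-hand side less left-hand side; neither the kind of energy nor the level changes: each number is an electronic reaction energy at B3LYP-D3(BJ)/def2-SVP; the structures of reactants and products were optimised once, in the gas phase, and both media use them; a difference of 1.0 kcal/mol or less is too close to call; above that, the lower reaction energy is the more negative or less positive one. In the gas phase the reaction energy of the oxazol-2-yl member is -28.8 kcal/mol and that of the trifluoromethyl member -32.7 kcal/mol; the difference comes to 3.9 kcal/mol, and the lower value belongs to the trifluoromethyl member. Taken in a conductor-like polarizable continuum model of toluene, the reaction energy is -27.3 kcal/mol in the oxazol-2-yl member's case and -31.2 kcal/mol in the trifluoromethyl member's: the trifluoromethyl member is lower in reaction energy by 3.9 kcal/mol. Subtracting the oxazol-2-yl member's reaction energy from the trifluoromethyl member's gives the energy of a formal exchange: the trifluoromethyl member's reaction forwards, the oxazol-2-yl member's backwards. The shifts from the gas phase to the conductor-like model of toluene are +1.5 kcal/mol (the oxazol-2-yl member) and +1.5 kcal/mol (the trifluoromethyl member); the difference is -3.9 kcal/mol both times: unchanged to the tenth. The count for this class covers 48 pairs built from 43 reactions: a pair's difference changes by a median of 0.4 kcal/mol, against 2.7 kcal/mol for a reaction energy alone, both as sizes; in eight pairs out of ten the change is 1.5 kcal/mol or less; a lower member can be named in the gas phase in 27 pairs: in the conductor-like model of toluene the same member is lower in 25, the other in none, and the call is too close in 2; this pair was itself counted. For one more pair from the class, estimate the difference in the conductor-like model of toluene by the one in the gas phase; eight times out of ten the two lie within 1.5 kcal/mol; in 25 of the 27 ranked pairs the lower member stays the same; single reaction energies are shifted at least twice as much, 2.7 kcal/mol against 0.4 kcal/mol in the median; whether the continuum model is right in itself, these counts do not say. In this pair the difference is the same to the tenth at both settings, within the rule's 1.5 kcal/mol; in the gas phase as in the conductor-like model of toluene, the lower reaction energy belongs to the trifluoromethyl member.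

How often such an estimate holds was counted on some computed cases of the class; for further cases it may hold less often.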